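What sits at the reacting atoms of this step, and which bonds change there?

Start with the groups on those atoms, as drawn: `C/[N+:6]([CH2-:9])=[CH:7]/[C:3](C)=O.CN(C)[CH:1]=[CH2:5]>>CN(C)[C@H:1]1[CH2:9][N:6](C)[C@@H:7]([C:3](C)=O)[CH2:5]1`.

The step drawn here, read from left to right, is a 1,3-dipolar cycloaddition of an azomethine ylide to an alkene.

In the ylide `C/[N+:6]([CH2-:9])=[CH:7]/[C:3](C)=O`, N6 carries the formal positive charge and a methyl group, and it stands between the two ends that react. C9 is a methylene end with the formal negative charge. C7 is double-bonded to N6 and bears one hydrogen and the carbonyl carbon C3, which carries the oxygen and a methyl group. In the alkene `CN(C)[CH:1]=[CH2:5]`, C5 is a methylene end with two hydrogens, and C1 bears one hydrogen and the nitrogen of the dimethylamino group. Two bonds form, C7-C5 and C9-C1, and C5-C1 and N6-C7 each drop to a single bond. In the product `CN(C)[C@H:1]1[CH2:9][N:6](C)[C@@H:7]([C:3](C)=O)[CH2:5]1`, the atoms C1, C9, N6, C7 and C5 make up a five-membered ring. N6 is a neutral ring nitrogen there, and C1 and C7 are drawn as stereocentres.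

Nothing was optimised in a solvent model: the gas-phase geometries are kept, and the energy in such a model is computed on them as they are; one level serves throughout, B3LYP-D3(BJ)/def2-SVP, and the energies are electronic; as its zero a barrier has the separated molecules.

The barrier of this step is 6.5 kcal/mol in the gas phase, 8.6 kcal/mol in a conductor-like polarizable continuum model of toluene, a shift of +2.1 kcal/mol with the change of medium.

Across the 168 steps counted in this class, the barrier shifts by a median of +1.3 kcal/mol, in eight of ten steps by +0.9 kcal/mol to +1.9 kcal/mol; this step, itself counted, lies above that span.

For a further step that belongs to this class, the barrier in the gas phase plus 1.3 kcal/mol serves as the estimate of the one in the conductor-like model of toluene, in most cases within 0.6 kcal/mol (so far does the span reach from its median); no error of a continuum model is in that margin, only the spread of the shift.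

For the step at hand, 6.5 kcal/mol plus 1.3 kcal/mol gives 7.8 kcal/mol; computed in the conductor-like model of toluene, the barrier is 8.6 kcal/mol; the two lie 0.8 kcal/mol apart, outside the margin; the barrier in the gas phase, left as it is, lies 2.1 kcal/mol from the value computed in the conductor-like model of toluene.

How often such an estimate holds was counted on some computed cases of the class; for further cases it may hold less often.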